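Student: When someone quotes "the barrier" of this rearrangement, which number do they mean?

Tutor: Start with the drawn structure, `FC(F)(F)O[C:5]([CH2:1][O:7][CH:2]=[CH2:4])=[CH2:6]`. O7 links two pieces: a vinyl group, C2 and C4, and an allyl group, C1, C5 and C6. The trifluoromethoxy group sits on C5, the middle carbon of the allyl part. C5 lies between C1 and C6. In the product `FC(F)(F)O[C:5](=[CH2:1])[CH2:6][CH2:4][CH:2]=[O:7]` the bond C4-C6 forms and O7-C1 breaks. C2-O7 rises to a double bond, as does C1-C5, while C4-C2 drops to a single bond and so does C5-C6. The reacting atoms form a ring of six atoms at the transition state, in a chair shape.

From the structures alone, a forecaster reasoned that the group on C5 would mostly look on. It thought that an oxygen at this central position should help the shift somewhat through its lone pair (probably a mistake, since an alkoxy group there tends to slow this rearrangement), and that the trifluoromethyl group would dampen this supposed help. The forecaster therefore expected a barrier slightly under that of the unsubstituted parent. For the reaction energy, the forecaster reasoned that the gain should come from turning the vinyl ether into a carbonyl group and a new carbon-carbon single bond. It expected the substituted alkene to count for nothing in the balance, since the forecaster pictured it as present on both sides.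

Now a convention is needed: the level is ωB97M-V/def2-TZVP//B3LYP-D3(BJ)/def2-SVP in the gas phase and the energies are given in electronic energy, unless something else is named; a barrier is counted from the reactant at its lowest located minimum. For this chair saddle point the calculation gives a barrier of 34.3 kcal/mol in electronic energy above the reactant at its lowest located minimum at ωB97M-V/def2-TZVP//B3LYP-D3(BJ)/def2-SVP in the gas phase. The blind forecast of 28.0 kcal/mol for the barrier in electronic energy above the reactant at its lowest located minimum at ωB97M-V/def2-TZVP//B3LYP-D3(BJ)/def2-SVP in the gas phase came out 6.3 kcal/mol too low. The product side comes out with a -19.5 kcal/mol reaction energy in electronic energy between the separate, relaxed molecules of the two sides at ωB97M-V/def2-TZVP//B3LYP-D3(BJ)/def2-SVP in the gas phase. On that energy, the blind forecast of -18.0 kcal/mol for the reaction energy in electronic energy between the separate, relaxed molecules of the two sides at ωB97M-V/def2-TZVP//B3LYP-D3(BJ)/def2-SVP in the gas phase came out 1.5 kcal/mol too high, which counts as a hit.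

That is one answer to your question, and the same saddle point has others. Changing only the level, with the saddle point and the minima on both sides kept as optimised at B3LYP-D3(BJ)/def2-SVP, the barrier in electronic energy above the reactant at its lowest located minimum in the gas phase comes to 29.5 kcal/mol at B3LYP-D3(BJ)/def2-SVP, 28.1 kcal/mol at B3LYP-D3(BJ)/def2-TZVP, 30.8 kcal/mol at PBE0-D3(BJ)/def2-TZVP and 34.3 kcal/mol at ωB97M-V/def2-TZVP. Set against the level of the geometry, going from B3LYP-D3(BJ)/def2-SVP to B3LYP-D3(BJ)/def2-TZVP//B3LYP-D3(BJ)/def2-SVP, in electronic energy in the gas phase, lowers the barrier, counted from the reactant at its lowest located minimum, by 1.4 kcal/mol. With the other functional, going from B3LYP-D3(BJ)/def2-SVP to PBE0-D3(BJ)/def2-TZVP//B3LYP-D3(BJ)/def2-SVP, in electronic energy in the gas phase, raises the barrier, counted from the reactant at its lowest located minimum, by 1.3 kcal/mol.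

The medium comes last. For toluene, going from the gas phase to a conductor-like polarizable continuum model of toluene at B3LYP-D3(BJ)/def2-SVP, in electronic energy, lowers the barrier, counted from the reactant at its lowest located minimum, by 1.1 kcal/mol, and going from the gas phase to the SMD (solvation model based on density) continuum model of toluene at B3LYP-D3(BJ)/def2-SVP, in electronic energy, lowers the barrier, counted from the reactant at its lowest located minimum, by 1.4 kcal/mol. For acetonitrile, going from the gas phase to a conductor-like polarizable continuum model of acetonitrile at B3LYP-D3(BJ)/def2-SVP, in electronic energy, lowers the barrier, counted from the reactant at its lowest located minimum, by 2.0 kcal/mol, and going from the gas phase to the SMD (solvation model based on density) continuum model of acetonitrile at B3LYP-D3(BJ)/def2-SVP, in electronic energy, lowers the barrier, counted from the reactant at its lowest located minimum, by 2.3 kcal/mol.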